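`C/[C:1](=[N:7]/O)[C:8](=[O:5])[NH:4]C`

Two bonds carry this rearrangement as drawn: N4-N7 forms and N4-C8 breaks. In the reactant `C/[C:1](=[N:7]/O)[C:8](=[O:5])[NH:4]C` the methylamino nitrogen N4 is attached to the carbonyl carbon C8, which in turn is bonded to C1, the carbon of the oxime group; N7 bears the hydroxyl group. In the product `C[C:1]([N:7](O)[NH:4]C)=[C:8]=[O:5]` N4 sits on N7. C1-N7 drops to a single bond, C8-C1 rises to a double bond, and C8 is left with only C1 and O5 as neighbours. The methylamino group thus moves across the chain from C8 to N7. At the saddle point, four of the five labelled atoms form a ring, and a bond that changes only in its computed order, C8-O5, lies outside it. The atoms joined by the ring-building bonds are N4, C8, C1 and N7.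

What can be asked of such a step is how high the saddle point lies, and how much that answer depends on the level at which it is evaluated. The saddle point and the minima on both sides were optimised at B3LYP-D3(BJ)/def2-SVP; every other level enters as a single point on those structures. On the convention for what follows, barriers are counted from the minimum at the reactant end of the path; unless something else is named they are given in electronic energy, in the gas phase, at B3LYP-D3(BJ)/def2-SVP.

How high is the barrier at each of the four levels? In the calculation, the barrier in electronic energy above the minimum at the reactant end of the path in the gas phase, always with the saddle point and the minima on both sides as optimised at B3LYP-D3(BJ)/def2-SVP, comes to 81.2 kcal/mol at B3LYP-D3(BJ)/def2-SVP, 81.1 kcal/mol at B3LYP/def2-SVP, 86.6 kcal/mol at M06-2X/def2-TZVP and 84.4 kcal/mol at ωB97M-V/def2-TZVP.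

Where does the product end lie? The geometry's own level yields a 51.8 kcal/mol reaction energy in electronic energy between the minima at the two ends of the path at B3LYP-D3(BJ)/def2-SVP in the gas phase. The second level in the series gives a 51.0 kcal/mol reaction energy in electronic energy between the minima at the two ends of the path at B3LYP/def2-SVP//B3LYP-D3(BJ)/def2-SVP in the gas phase. The next level returns a 50.9 kcal/mol reaction energy in electronic energy between the minima at the two ends of the path at M06-2X/def2-TZVP//B3LYP-D3(BJ)/def2-SVP in the gas phase. The remaining level has a 50.9 kcal/mol reaction energy in electronic energy between the minima at the two ends of the path at ωB97M-V/def2-TZVP//B3LYP-D3(BJ)/def2-SVP in the gas phase.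

The barriers can now be set against the value of the geometry's own level, one level at a time. To begin, going from B3LYP-D3(BJ)/def2-SVP to B3LYP/def2-SVP//B3LYP-D3(BJ)/def2-SVP, in electronic energy in the gas phase, moves the barrier, counted from the minimum at the reactant end of the path, by 0.2 kcal/mol, which counts as about the same. Next, going from B3LYP-D3(BJ)/def2-SVP to M06-2X/def2-TZVP//B3LYP-D3(BJ)/def2-SVP, in electronic energy in the gas phase, raises the barrier, counted from the minimum at the reactant end of the path, by 5.3 kcal/mol. Finally, going from B3LYP-D3(BJ)/def2-SVP to ωB97M-V/def2-TZVP//B3LYP-D3(BJ)/def2-SVP, in electronic energy in the gas phase, raises the barrier, counted from the minimum at the reactant end of the path, by 3.2 kcal/mol.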